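Read the two molecules as drawn. In the alkene `CC(C)(C)[CH:9]=[CH2:4]` the carbon C9 carries a tert-butyl group and one hydrogen, and C4 is an unsubstituted methylene end. In the peracid `C[C:10](=[O:5])[O:7][OH:8]` the carbon C10 carries a methyl group, the carbonyl oxygen O5 and the oxygen O7; O7 is bonded to O8, and O8 bears H8.

Which bonds must change to reach `CC(C)(C)[C@@H:9]1[CH2:4][O:8]1` and `C[C:10](=[O:7])[OH:5]`? O8 is handed to the alkene: C4-O8 forms and C9-O8 forms, which closes a three-membered ring. O8-O7 breaks, O8-H8 breaks, and H8-O5 forms. C4-C9 and C10-O5 drop to single bonds, and C10-O7 rises to a double bond.

How high should the climb be? The forecaster reasoned that all these changes happen in one compact cyclic arrangement. It reasoned that the alkyl group on C9 would make the double bond a better nucleophile than a bare one, and that this should ease the step somewhat. The forecaster thought that the tert-butyl group would not stand between O8 and the two carbons. The methyl group on C10 was expected to change the peracid's electrophilicity only slightly.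

How much energy should be set free? The forecaster argued that a weak oxygen-oxygen bond would be traded for two strong carbon-oxygen bonds and an acid group. It expected only the small ring and the lost pi bond to count against that.

A convention is needed now: energies are given in electronic energy at ωB97M-V/def2-TZVP//B3LYP-D3(BJ)/def2-SVP in the gas phase, unless something else is named, and a barrier is counted from the separated molecules.

For the saddle point the calculation gives a 22.8 kcal/mol barrier in electronic energy above the separated molecules at ωB97M-V/def2-TZVP//B3LYP-D3(BJ)/def2-SVP in the gas phase. The blind forecast of 16.0 kcal/mol for the barrier in electronic energy above the separated molecules at ωB97M-V/def2-TZVP//B3LYP-D3(BJ)/def2-SVP in the gas phase was 6.8 kcal/mol too low.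

Across the whole step it finds a reaction energy in electronic energy between the separate, relaxed molecules of the two sides at ωB97M-V/def2-TZVP//B3LYP-D3(BJ)/def2-SVP in the gas phase that comes to -50.5 kcal/mol. On that energy, the blind forecast of -55.0 kcal/mol for the reaction energy in electronic energy between the separate, relaxed molecules of the two sides at ωB97M-V/def2-TZVP//B3LYP-D3(BJ)/def2-SVP in the gas phase was 4.5 kcal/mol too low.

From where else can the climb be counted? The two partners form a complex on their way to the saddle point, and from it the same saddle point stands as a 27.6 kcal/mol barrier in electronic energy above the complex of the two partners at ωB97M-V/def2-TZVP//B3LYP-D3(BJ)/def2-SVP in the gas phase.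

What do other levels make of the same geometries? Side by side, the barrier in electronic energy above the separated molecules in the gas phase, always with the saddle point and the minima on both sides as optimised at B3LYP-D3(BJ)/def2-SVP, comes to 10.8 kcal/mol at B3LYP-D3(BJ)/def2-SVP, 13.9 kcal/mol at B3LYP/6-31G(d), 20.8 kcal/mol at ωB97X-D/def2-SVP, 22.3 kcal/mol at ωB97X-D/def2-TZVP and 22.8 kcal/mol at ωB97M-V/def2-TZVP.

Against the geometry's own level, going from B3LYP-D3(BJ)/def2-SVP to B3LYP/6-31G(d)//B3LYP-D3(BJ)/def2-SVP, in electronic energy in the gas phase, raises the barrier, counted from the separated molecules, by 3.1 kcal/mol. With another functional in the same basis, going from B3LYP-D3(BJ)/def2-SVP to ωB97X-D/def2-SVP//B3LYP-D3(BJ)/def2-SVP, in electronic energy in the gas phase, raises the barrier, counted from the separated molecules, by 10.0 kcal/mol.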